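The forecaster thought first of a group transfer around a ring, with a methyl group rather than a hydrogen as the migrating piece. The drawn structures set the frame. The reaction is `[H]/[N:1]=[CH:4]\N.C[C:3](=[NH:2])[CH3:9]>>C[C:3]#[N:2].N[CH:4]([NH2:1])[CH3:9]`, and partner A is `C[C:3]([CH3:9])=[NH:2]`, which bears N2, C3, H2 and C9, and partner B is `[H]/[N:1]=[CH:4]\N`, which bears N1 and C4. Two bonds form, C4-C9 and N1-H2, and two bonds break, C9-C3 and H2-N2; the reacting atoms make a ring of six atoms at the transition state. On the product side stand the nitrile `CC#N` and the diamine `CC(N)N`.

The forecaster reasoned that a carbon atom could not bridge two centres in the open, linear way available to a hydrogen. It reasoned that the methyl group would have to be partly bonded to both carbons at a sharp angle, with poor overlap. The barrier was therefore expected to be governed by the carbon transfer and to be very costly. The forecaster judged that the step as a whole would not be strongly against the energy balance, since forming the cyano group should supply driving force. For the geometry, the forecaster expected the breaking carbon-carbon bond to be substantially stretched, since the methyl group should be on its way to the other carbon before the nitrile could take shape. The hydrogen transfer was thought to be the easier part and was expected to stand close to midway. The forecaster concluded that the transition state would lie in the middle of the path, because both migrating groups should be partly transferred there.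

Now to the computed saddle point, beginning with the carbon-carbon bond that is given up. The optimised structures show a C9-C3 distance of 1.52 Å at the reactant end of the path and a C9-C3 distance of 2.24 Å at the transition state. On this length, the forecast of 2.10 Å for C9-C3 is 0.14 Å shorter than the calculated value and counts as a hit. The new bond to carbon is still distant, with a C4-C9 distance of 2.42 Å. For the hydrogen, the calculation finds an N1-H2 distance of 1.07 Å, beside an N1-H2 distance of 1.02 Å at the product end of the path. The blind forecast of 1.30 Å for N1-H2 at the transition state is 0.23 Å longer than the calculated value. The bond that H2 leaves shows an H2-N2 distance of 1.63 Å.

How far has each bond come? A convention is needed here: the bond orders are of Wiberg's kind, in the IAO basis and the charges are IAO charges, at B3LYP-D3(BJ)/def2-SVP. By this count, H2-N2 has made 82% of its change in bond order at the transition state, and N1-H2 has made 78% of its change in bond order. For the carbon pair, C9-C3 has made 66% of its change in bond order, while C4-C9 has made 28% of its change in bond order. As for the sequence, along the path C4-C9 lags behind C9-C3, and along the path H2-N2 and N1-H2 change together. On average the four forming and breaking bonds stand at 64% of their change in bond order at the transition state. Regarding the place of the saddle point on the path, the blind forecast that the transition state would be central does not hold: this is a late transition state.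

The motion across the saddle point has a single imaginary frequency of 473i cm-1; of the stretching of the four forming and breaking bonds in the imaginary mode, C9-C3 makes up 44%, and of the stretching of the four forming and breaking bonds in the imaginary mode, N1-H2 makes up 4%.

There remains the energy, for which barriers are counted from the separated molecules; unless something else is named they are given in electronic energy, in the gas phase, at ωB97M-V/def2-TZVP//B3LYP-D3(BJ)/def2-SVP. The two sides are linked by a reaction energy of -4.2 kcal/mol in electronic energy between the separate, relaxed molecules of the two sides at ωB97M-V/def2-TZVP//B3LYP-D3(BJ)/def2-SVP in the gas phase. The climb comes out as a barrier of 67.5 kcal/mol in electronic energy above the separated molecules at ωB97M-V/def2-TZVP//B3LYP-D3(BJ)/def2-SVP in the gas phase. For that height, the blind forecast of 65.0 kcal/mol for the barrier in electronic energy above the separated molecules at ωB97M-V/def2-TZVP//B3LYP-D3(BJ)/def2-SVP in the gas phase lies 2.5 kcal/mol under the calculated value.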